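Which bonds have to be made and broken between the labelled atoms of `COCc1ccc([C:1]#[N+:7][S-:5])cc1.C[CH:9]=[CH2:3]>>COCc1ccc([C:1]2=[N:7][S:5][CH2:3][C@@H:9]2C)cc1`?

As drawn, from left to right, this step is a 1,3-dipolar cycloaddition of a nitrile sulfide to an alkene.

Two bonds form, C1-C9 and S5-C3, and the drawing has none that breaks. C9-C3, the double bond of the alkene, drops to a single bond. C1-N7 is drawn triple on the left and double on the right.

What is the molecule that carries C1? It is `COCc1ccc([C:1]#[N+:7][S-:5])cc1`, a benzene ring with two groups para to each other: a methoxymethyl group and the chain C1, N7, S5. C1 is bonded to a carbon of the ring, N7 carries a formal plus charge and S5 a formal minus charge.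

What is its partner? It is propene, `[CH2:3]=[CH:9]C`. C9 bears the methyl group and one hydrogen; C3 is the methylene end, with two hydrogens.

What does the product look like? The structure `COCc1ccc([C:1]2=[N:7][S:5][CH2:3][C@@H:9]2C)cc1` holds a five-membered ring and no formal charges. Around that ring run C1, N7, S5, C3 and C9. C1 carries the benzene ring. C9 carries the methyl group and a hydrogen, and it is a stereocentre, drawn with one configuration. C3 is a methylene group between S5 and C9.

Barriers are heights above the separated molecules; no structure was relaxed in a solvent model: each such model acts on the gas-phase geometries as they are; the level is B3LYP-D3(BJ)/def2-SVP throughout, and the kind of energy is electronic. The barrier of this step is 6.4 kcal/mol in the gas phase, 7.7 kcal/mol in a conductor-like polarizable continuum model of toluene, a shift of +1.3 kcal/mol with the change of medium. Taking the 570 counted steps of the class together, this change of medium moves the barrier by +1.4 kcal/mol in the median; +0.9 kcal/mol to +2.3 kcal/mol covers eight of ten steps; this step is one of the counted; it lies within that span. Turning to a further step of this class, the barrier in the gas phase plus 1.4 kcal/mol serves as the estimate of the one in the conductor-like model of toluene; the margin on that is 0.9 kcal/mol, the farthest that the span runs from its median; the margin is as wide as the shift scatters in the class and says nothing of a model's accuracy; more than half of the median shift is margin here (0.9 kcal/mol of 1.4 kcal/mol): the direction carries to a further step, the size much less so. Worked through for this step, 6.4 kcal/mol plus 1.4 kcal/mol equals 7.8 kcal/mol, while the conductor-like model of toluene gives 7.7 kcal/mol; the gap, 0.1 kcal/mol, lies inside the margin; with nothing added the gap would be 1.3 kcal/mol.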